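Student: When somebody quotes the barrier of this cycloaddition, which number do they mean?

Tutor: Look at the structures before any number. The dipole is `Cl[C:1]#[N+:5][O-:2]`: C1 bears a chlorine atom and is joined to N5, which bears O2. The alkene partner is `O=C/[CH:9]=[CH:4]/c1ccco1`: C9 carries the aldehyde group and C4 carries the furan ring. In the product `O=C[C@@H:9]1[C:1](Cl)=[N:5][O:2][C@H:4]1c1ccco1` the C1-C9 bond forms and the O2-C4 bond forms, so a ring closes with the chlorine, the aldehyde group and the furan ring as its substituents. At the saddle point the reacting atoms form a ring of five atoms, and the carbonyl of the aldehyde group is s-trans to the reacting C4-C9 double bond.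

The forecaster reasoned that the aldehyde group and the furan ring would both make the alkene more reactive. It thought that chlorine would sharpen the electronic complement between the partners, so it expected a climb of middling height. For the reaction energy the forecaster argued that trading pi bonds for sigma bonds should release much energy, and that the lost conjugation of the alkene should take some of it back.

Now a convention is needed: the level is ωB97M-V/def2-TZVP//B3LYP-D3(BJ)/def2-SVP in the gas phase and the energies are given in electronic energy, unless something else is named; a barrier is counted from the separated molecules. With that zero, the calculation gives a barrier of 8.0 kcal/mol in electronic energy above the separated molecules at ωB97M-V/def2-TZVP//B3LYP-D3(BJ)/def2-SVP in the gas phase. On the height of the climb, the blind forecast of 12.5 kcal/mol for the barrier in electronic energy above the separated molecules at ωB97M-V/def2-TZVP//B3LYP-D3(BJ)/def2-SVP in the gas phase was 4.5 kcal/mol too high. The whole step has a reaction energy of -51.2 kcal/mol in electronic energy between the separate, relaxed molecules of the two sides at ωB97M-V/def2-TZVP//B3LYP-D3(BJ)/def2-SVP in the gas phase. The blind forecast of -42.0 kcal/mol for the reaction energy in electronic energy between the separate, relaxed molecules of the two sides at ωB97M-V/def2-TZVP//B3LYP-D3(BJ)/def2-SVP in the gas phase was 9.2 kcal/mol too high.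

The same saddle point can also be counted from another starting point. The two partners form a complex on the way, and from there one finds a barrier of 13.0 kcal/mol in electronic energy above the complex of the two partners at ωB97M-V/def2-TZVP//B3LYP-D3(BJ)/def2-SVP in the gas phase. At the level of the geometry itself, counted from the complex of the two partners the barrier in electronic energy at B3LYP-D3(BJ)/def2-SVP in the gas phase is 6.9 kcal/mol higher than counted from the separated molecules. The depth of the complex is no sharp number here: in a double-zeta basis close partners borrow each other's basis functions, and that lowers both the complex and the transition state by a few kcal/mol against the separated molecules.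

Next, keep the geometries and change the level: the barrier in electronic energy above the separated molecules in the gas phase, always with the saddle point and the minima on both sides as optimised at B3LYP-D3(BJ)/def2-SVP, comes to 3.2 kcal/mol at B3LYP-D3(BJ)/def2-SVP, 1.3 kcal/mol at B3LYP-D3(BJ)/6-31G(d), 7.8 kcal/mol at M06-2X/6-311+G(d,p), 7.6 kcal/mol at ωB97X-D/6-311+G(d,p) and 8.0 kcal/mol at ωB97M-V/def2-TZVP. Stated as shifts against the geometry's own level, in electronic energy in the gas phase, the change from B3LYP-D3(BJ)/def2-SVP to B3LYP-D3(BJ)/6-31G(d)//B3LYP-D3(BJ)/def2-SVP lowers the barrier, counted from the separated molecules, by 2.0 kcal/mol. Then, in electronic energy in the gas phase, the change from B3LYP-D3(BJ)/def2-SVP to M06-2X/6-311+G(d,p)//B3LYP-D3(BJ)/def2-SVP raises the barrier, counted from the separated molecules, by 4.6 kcal/mol. Likewise, in electronic energy in the gas phase, the change from B3LYP-D3(BJ)/def2-SVP to ωB97X-D/6-311+G(d,p)//B3LYP-D3(BJ)/def2-SVP raises the barrier, counted from the separated molecules, by 4.4 kcal/mol.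

The medium comes at the end. For acetonitrile, going from the gas phase to a conductor-like polarizable continuum model of acetonitrile at B3LYP-D3(BJ)/def2-SVP, in electronic energy, raises the barrier, counted from the separated molecules, by 2.2 kcal/mol, and going from the gas phase to the SMD (solvation model based on density) continuum model of acetonitrile at B3LYP-D3(BJ)/def2-SVP, in electronic energy, raises the barrier, counted from the separated molecules, by 1.4 kcal/mol. For toluene, going from the gas phase to a conductor-like polarizable continuum model of toluene at B3LYP-D3(BJ)/def2-SVP, in electronic energy, raises the barrier, counted from the separated molecules, by 1.1 kcal/mol, and going from the gas phase to the SMD (solvation model based on density) continuum model of toluene at B3LYP-D3(BJ)/def2-SVP, in electronic energy, raises the barrier, counted from the separated molecules, by 1.2 kcal/mol.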